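`FC(F)(F)[C:2]#[N+:8][O-:3].C/[N:9]=[CH:7]/CC(F)(F)F`

A trifluoromethyl group sits directly on the reacting carbon C2 of `FC(F)(F)[C:2]#[N+:8][O-:3]`, where C2, N8 and O3 form a chain of three atoms. In `C/[N:9]=[CH:7]/CC(F)(F)F`, a methyl group sits on N9, while C7 carries one hydrogen and a methylene group, which in turn bears a second trifluoromethyl group. The reaction as drawn is `FC(F)(F)[C:2]#[N+:8][O-:3].C/[N:9]=[CH:7]/CC(F)(F)F>>C[N:9]1[C:2](C(F)(F)F)=[N:8][O:3][C@H:7]1CC(F)(F)F`. As drawn, from left to right, this step is a 1,3-dipolar cycloaddition of a nitrile oxide to an imine.

In the nitrile oxide, C2 is joined to N8 by a triple bond, N8 bears a formal positive charge and O3 a formal negative charge. C2 and O3 are the two ends of the chain. In the imine, which carries no formal charge, N9 and C7 are joined by a double bond. Two bonds form: C2-N9 links the carbon end of the nitrile oxide to the nitrogen of the imine, and O3-C7 links the oxygen end to the imine carbon. C2-N8 drops to a double bond, and N9-C7 drops to a single bond. At the saddle point, the reacting atoms form a ring of five atoms.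

The product `C[N:9]1[C:2](C(F)(F)F)=[N:8][O:3][C@H:7]1CC(F)(F)F` contains a new ring of five atoms and carries no formal charges. In it, C2 bears its trifluoromethyl group and is bonded to N9 and N8, N9 keeps its methyl group, and C7 is a stereocentre bearing O3, N9, one hydrogen and the methylene group.

Both barriers are electronic energies in the gas phase, counted from the separated molecules, on geometries from B3LYP-D3(BJ)/def2-SVP. 9.7 kcal/mol at M06-2X/def2-TZVP, 8.5 kcal/mol at ωB97M-V/def2-TZVP: this step's barrier moves by -1.2 kcal/mol between the two. Of its class 57 steps are computed alike: for them that move has a median of -2.5 kcal/mol, and eight of ten lie between -3.3 kcal/mol and -1.6 kcal/mol: this step lies over the upper end of that span. In eight of ten or more of these steps the class's median, added to the barrier at M06-2X/def2-TZVP, gave the barrier at ωB97M-V/def2-TZVP to within 0.9 kcal/mol: on a next step of the class computed alike allow for that much. On this step itself 9.7 kcal/mol with the median added gives 7.2 kcal/mol, 1.3 kcal/mol from the 8.5 kcal/mol at ωB97M-V/def2-TZVP: outside that allowance; with nothing added the two barriers lie 1.2 kcal/mol apart; this step is itself among the 57 steps counted.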